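`C[C@@H:3]1[C:5](=[O:2])[CH2:9][CH:1]=[C:7]1c1ccccc1F>>C/[CH:3]=[C:7](/c1ccccc1F)[CH:1]=[CH2:9].[C-:5]#[O+:2]`

`C[C@H:3]1[C:5](=[O:2])[CH2:9][CH:1]=[C:7]1C(F)(F)F>>C/[CH:3]=[C:7](/C(F)(F)F)[CH:1]=[CH2:9].[C-:5]#[O+:2]`

Read from left to right, both reactions drawn here are of one class: each is a cheletropic loss of carbon monoxide from a cyclic ketone to a diene.

The one change between the two structures is the group on C7: the 2-fluorophenyl member carries a benzene ring with a fluorine on the carbon next to the point of attachment, the trifluoromethyl member a carbon with three fluorines. Each reactant is a five-membered cyclic ketone with one double bond in the ring and a methyl group on the ring. Going round the ring from the ketone carbon: C5 bears O2 as its carbonyl oxygen, C3 carries the methyl group and one hydrogen, C7 is double-bonded to C1, and C9 is the methylene that closes back to C5. Two bonds break, C3-C5 and C9-C5, the two that hold C5 in the ring. No new bond forms between atoms that were apart. In the chain that remains, C3-C7 rises to a double bond, C1-C9 rises to a double bond, and C7-C1 drops to a single bond; in the fragment that leaves, C5-O2 rises to a triple bond. The changed group sits on C7, which neither gains nor loses a neighbour, and C7 stands next to C3, an atom that loses a bond. The products are carbon monoxide, from C5 and O2, and an open-chain diene running C3, C7, C1, C9, with the methyl group on C3 and the changed group on C7.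

At 1.0 kcal/mol or less a gap counts as too close to call; the zero of both barriers is the reactant at its lowest located minimum; every barrier below is an electronic energy in the gas phase; no structure is optimised anew for either level: the geometries are those of B3LYP-D3(BJ)/def2-SVP.

At B3LYP-D3(BJ)/def2-SVP the calculation gives 57.3 kcal/mol for the 2-fluorophenyl member and 56.2 kcal/mol for the trifluoromethyl member; the gap is 1.1 kcal/mol, and the lower barrier is the trifluoromethyl member's.

The barriers at B3LYP-D3(BJ)/def2-TZVP are 53.1 kcal/mol for the 2-fluorophenyl member and 51.9 kcal/mol for the trifluoromethyl member; the trifluoromethyl member's is the lower by 1.2 kcal/mol.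

Going from B3LYP-D3(BJ)/def2-SVP to B3LYP-D3(BJ)/def2-TZVP, the barrier of the 2-fluorophenyl member moves by -4.2 kcal/mol, that of the trifluoromethyl member by -4.3 kcal/mol; with its sign, as the trifluoromethyl member's barrier less the 2-fluorophenyl member's, the gap reads -1.1 kcal/mol and then -1.2 kcal/mol: a move of 0.1 kcal/mol.

For the 320 pairs counted in this class, which 264 reactions make up, by size, the median move is 3.4 kcal/mol for a barrier and 0.2 kcal/mol for a gap, and eight gaps of ten move by 0.5 kcal/mol or less; where the gap is called at B3LYP-D3(BJ)/def2-SVP, in 131 pairs, the order holds at B3LYP-D3(BJ)/def2-TZVP in 107, turns in none and is too close to call in 24; this pair is among those counted.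

If a further pair of this class is in question, the gap at B3LYP-D3(BJ)/def2-TZVP is usually found within 0.5 kcal/mol of the gap at B3LYP-D3(BJ)/def2-SVP; against a gap's 0.2 kcal/mol, a barrier's own median move is 3.4 kcal/mol: twice as much or more; what is counted is how the change of level carries through a pair, not the error of either level.

For this pair the gap's move is 0.1 kcal/mol: within the 0.5 kcal/mol of eight in ten; the trifluoromethyl member has the lower barrier at B3LYP-D3(BJ)/def2-SVP and at B3LYP-D3(BJ)/def2-TZVP alike: the order holds.

How often such an estimate holds was counted on some computed cases of the class; for further cases it may hold less often.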